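At the reacting atoms of `[CH:7]#[N+:5][S-:8].C[CH:1]=[O:4]>>C[C@@H:1]1[S:8][N:5]=[CH:7][O:4]1`, one hydrogen sits on C7, and a methyl group and a hydrogen sit on C1. As drawn, from left to right, this step is a 1,3-dipolar cycloaddition of a nitrile sulfide to a carbonyl group. The left-hand partner, `[CH:7]#[N+:5][S-:8]`, is a chain of three heavy atoms: C7 bears its hydrogen and is triple-bonded to N5, and N5 is singly bonded to S8. N5 carries a positive formal charge and its neighbour S8 a negative one. C7 is one terminus of the chain and S8 the other, and S8 bears no substituent. The second molecule, `C[CH:1]=[O:4]`, is acetaldehyde: C1 is the carbonyl carbon, double-bonded to O4, and its methyl group is the one carbon substituent on any reacting atom. O4 is bonded to C1 alone. Two bonds form, each joining a terminus of the chain to an atom of the carbonyl group. C7-O4 is a new bond from the carbon end of the chain to the carbonyl oxygen, and S8-C1 is a new bond from the sulfur end to the carbonyl carbon. C7-N5 is drawn as a triple bond on the left and as a double bond on the right, and O4-C1 drops to a single bond. The nitrogen-sulfur bond is drawn single on both sides. The product, `C[C@H:1]1[O:4][CH:7]=[N:5][S:8]1`, is a five-membered ring of C1, S8, N5, C7 and O4 that carries formal charges on none of its atoms. C7 now bears its hydrogen, O4 and the double bond to N5, while C1 bears the methyl group, its hydrogen, O4 and S8. C1 is a stereocentre, drawn in one configuration. Both barriers are electronic energies in the gas phase, counted from the separated molecules, on geometries from B3LYP-D3(BJ)/def2-SVP. From B3LYP-D3(BJ)/def2-SVP to B3LYP-D3(BJ)/def2-TZVP this step's barrier goes from 3.8 kcal/mol to 5.7 kcal/mol: by +1.9 kcal/mol. Among the 35 steps of its class computed alike the median move is +3.3 kcal/mol; between +2.2 kcal/mol and +4.2 kcal/mol lie eight of ten: this step lies under the lower end of that span. A next step of this class computed alike: its barrier at B3LYP-D3(BJ)/def2-SVP plus the class's median, give or take 1.1 kcal/mol, is what to expect at B3LYP-D3(BJ)/def2-TZVP: it held in eight of ten or more of these steps. For this step the sum is 7.1 kcal/mol and the barrier at B3LYP-D3(BJ)/def2-TZVP 5.7 kcal/mol: 1.4 kcal/mol apart, outside the allowance; with nothing added the two barriers lie 1.9 kcal/mol apart; this step is itself among the 35 steps counted.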